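The question is which bonds change in the step `COC(=O)OC/[C:8]([CH2:7]OC(=O)OC)=[O+:9]/[O-:3]>>COC(=O)OC/[C:8](=[CH:7]/OC(=O)OC)[O:9][OH:3]`, and what margin its barrier teaches for a further step of the same class.

On the left, C8 bears two methylene groups, and each of these carries the oxygen of a methyl carbonate group. One of the two methylene carbons is C7, which holds H7, another hydrogen and its carbonate oxygen. C8 is doubly bonded to O9, and O9 is singly bonded to O3. Formal charges stand on this unit as drawn: plus on O9, minus on O3. As drawn, from left to right, this step is a 1,4-shift of a hydrogen from the syn alkyl group of a carbonyl oxide to its end oxygen.

The atoms that take part form the chain H7, C7, C8, O9, O3, with the migrating hydrogen on one end of it in the reactant and on the other end in the product. The H7-C7 bond breaks and the H7-O3 bond forms. C7-C8 rises to a double bond, and C8-O9 drops to a single bond. Both formal charges are gone from the drawing of the product. What is new in it is a hydroperoxide group on a carbon-carbon double bond: O3 bears the former H7 and is joined to O9, C8 bears O9, C7 and the remaining methylene group, and C7 bears one hydrogen and its carbonate oxygen.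

Both barriers count from the reactant at its lowest located minimum, at B3LYP-D3(BJ)/def2-SVP, with geometries and harmonic frequencies of that level, as an ideal gas at 298.15 K and 1 atm; in this class one molecule passes through the saddle point. A Gibbs free energy of activation adds to the electronic barrier the changes in zero-point energy, thermal enthalpy and, times minus the temperature, entropy. This step's barrier is 25.7 kcal/mol in electronic energy and 22.2 kcal/mol in free energy: a correction of -3.5 kcal/mol. -0.6 kcal/mol is the entropy term by itself: translation and nearly all rotation of the single molecule carry through to the saddle point unchanged. 52 steps of the class are counted: their median correction is -2.5 kcal/mol, and four of five run from -3.5 kcal/mol to -2.1 kcal/mol; this step's correction lies at the lower end of that range. With only the electronic barrier of a further step in hand: take off 2.5 kcal/mol, keep 1.0 kcal/mol as margin; at least four of five counted steps lay inside. What the median correction gives here, 23.2 kcal/mol, misses the computed 22.2 kcal/mol by 1.0 kcal/mol: inside the margin.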